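What happens to the bonds between the labelled atoms in `C#[C:5][N+:6]([O-:1])=[C:4](C)C>>C#[C:5][O:1][N:6]=[C:4](C)C`?

O1-C5 has to form and N6-C5 has to break. The class of this step gathers steps that start from one molecule, drawn from a public data set and recomputed at one level, in each of which, as here, a carbon-oxygen bond forms and a carbon-nitrogen bond breaks. The class takes in which changing bonds share an atom and leaves out all else in a structure; in size the members go up to 10 non-hydrogen atoms.

Take the reactant first, and read the drawing outward from N6. The reactant is a single open-chain molecule, a nitrone. N6 has three neighbours: O1, C4 and C5. N6 carries the formal positive charge, and O1, bonded to N6 alone, carries the formal negative charge. These two formal charges cancel, so the molecule as a whole is neutral. C4 is joined to N6 by a double bond and bears two methyl groups. C5 is joined to N6 by a single bond; it is the inner carbon of an ethynyl group, whose triple bond runs to a terminal carbon with one hydrogen on it. The two bonds named above share C5, and their other ends, O1 and N6, are bonded to each other. In the product, an oxime ether, the new bond is O1-C5: the ethynyl group stands on O1, which bears C5 and N6, while N6 bears O1 and C4. The formal charges on N6 and O1 are gone.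

B3LYP-D3(BJ)/def2-SVP, gas phase, for energies, geometries and harmonic frequencies alike; in this class one molecule passes through the saddle point, and both barriers count from the minimum at the reactant end of the path. No vibration is ever at rest; what all of them keep at absolute zero is the zero-point energy, and its change enters the barrier. For this step the calculation gives 49.4 kcal/mol in electronic energy and 47.2 kcal/mol with zero-point energy: its correction is -2.2 kcal/mol. 137 steps counted for the class: a median correction of -2.1 kcal/mol, four in five between -2.7 kcal/mol and -0.9 kcal/mol; this step's correction lies inside that range. With only the electronic barrier of a further step in hand: take off 2.1 kcal/mol, keep 1.2 kcal/mol as margin; at least four of five counted steps lay inside. Here: 49.4 kcal/mol less 2.1 kcal/mol leaves 47.3 kcal/mol, against 47.2 kcal/mol computed: 0.1 kcal/mol apart, inside the margin.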